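The structure to read is `[CH2:7]([c:8]1[cH:5]ccs1)[N:4]([CH2:1]C)[C:2](=[O:6])/[CH:3]=C/c1ccc(cc1)C`. Begin at the methyl group on the benzene ring and cross to the opposite ring carbon, which carries an alkene. The far alkene carbon, C3, is bonded to the carbonyl carbon C2, and C2 holds O6 and N4. The walk ends at C2-N4, the moving part. N4 carries an ethyl group, attached through C1, and a methylene carbon, C7. From C7 the chain passes to C8 of a thiophene ring, where C5 stands on one flank of C8 and the sulfur on the other. What happens here is a rotation about the bond from carbon to nitrogen in a tertiary amide. Around the axis, C2 presents O6 and C3, while N4 presents C1 and C7.

The drawing leaves several questions open. Which group on N4 faces O6 at each end of the motion? How do those groups pass O6? Does N4 keep its shape on the way? Does the axis stretch, and what happens to the other bonds at C2? Do the groups on N4 stay still while the bond turns? What does the passage cost, and how do the ends compare? Both energies and geometries come from OrbMol v2, which is a neural network potential.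

Take the ends of the motion first. At the outset C7 stands on the side of O6, and at the finish C1 does. The torsion O6-C2-N4-C1 passes from about -165° at the outset to 64° at the top and to about -5° at the finish. At the outset the torsion O6-C2-N4-C7 is about 0°, at the top -60°, at the finish about 175°. At the top both groups on N4 lean toward O6, one on each face of the carbonyl plane.

Now look at the atoms of the axis. At the outset the total of the bond angles around N4 is 358°, at the top about 330°, at the finish 360°. C2-N4 goes from 1.37 Å at the outset to 1.45 Å at the top and to 1.37 Å at the finish. C2-C3 is 1.49 Å at the outset, 1.47 Å at the top and 1.49 Å at the finish. C2-O6 stands at 1.21 Å at the top, against 1.22 Å at the outset and 1.22 Å at the finish.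

The side chain on N4 comes next. The group joined through N4-C7 turns as well, and the group joined through C7-C8 turns as well. At the top the torsion N4-C7-C8-C5 comes to 116°; it is about 70° at the outset and about 5° at the finish. The potential imitates ωB97M-V/def2-TZVPD.

The energies remain to be read. The zero is the first minimum, with gas-phase electronic energy. The passage over the top costs a 14.2 kcal/mol barrier. The barrier comes from one initial conformer. The end minus the start comes to 0.2 kcal/mol, and the two count as level. Only one of the two ways over the top was computed.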